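`O=[S:9]1CCCC1.Fc1ccc([C:6](=[O:1])[O:7][OH:3])cc1`

Which bond at O3 changes first on the way across this step? The reaction as drawn is `O=[S:9]1CCCC1.Fc1ccc([C:6](=[O:1])[O:7][OH:3])cc1>>O=[S:9]1(=[O:3])CCCC1.Fc1ccc([C:6]([OH:1])=[O:7])cc1`. Here partner A is `O=[S:9]1CCCC1`, which bears S9, and partner B is `[O:1]=[C:6]([O:7][OH:3])c1ccc(F)cc1`, which bears O1, O3, C6, O7 and H3. The ring of partner A has five members. S9 carries one oxygen and two ring carbons. In partner B, O3 stands between H3 and O7, and O7 is bonded to C6, which also carries the carbonyl oxygen O1 and a benzene ring. A fluorine stands para to C6 on that ring. The product side shows O3 on S9 and the former H3 on O1. S9-O3 and H3-O1 form, while O3-H3 and O3-O7 break. C6-O1 drops to a single bond, and O7-C6 rises to a double bond. Four bonds at or next to one oxygen must therefore be reorganised in a single step, and that opens several questions. Does O3 part from O7 before it reaches S9? Does H3 move with them, or on its own schedule? Which partner gives electrons?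

The step drawn here, read from left to right, is an oxidation of a sulfoxide to a sulfone by a peracid. The barrier is computed for the neutral sulfoxide and the neutral peracid in the gas phase, so it gives no rate, and this step alone does not show how a sulfoxide compares with its sulfide.

The saddle point shows lengths of 2.14 Å for S9-O3 and 1.70 Å for H3-O1 and 1.00 Å for O3-H3 and 1.78 Å for O3-O7 at the transition state. For scale, the path opens with O3-O7 at 1.42 Å at the reactant end of the path and closes with S9-O3 at 1.48 Å at the product end of the path. The charges are IAO charges and the bond orders are of Wiberg's kind, in the IAO basis, at B3LYP-D3(BJ)/def2-SVP. Of the two bonds that O3 must give up, which has weakened more? The bond order of O3-O7 at the transition state, 0.53, is smaller than that of O3-H3, 0.74. Measured against the whole path, O3-O7 has made 45% of its change in bond order at the transition state, and S9-O3 has made 28% of its change in bond order. At the hydrogen, H3-O1 has made 12% of its change in bond order, and O3-H3 has made 5% of its change in bond order. As for the sequence, along the path O3-O7 changes before S9-O3, and along the path O3-H3 lags behind S9-O3. Along the path H3-O1 and O3-H3 change together. Where on the path does this saddle point lie? The four forming and breaking bonds have made 23% of their change in bond order on average at the transition state, and this is an early transition state. The path has a single stage.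

The electrons come next. The frontier orbitals of the two partners pair up in two ways, and the gap from the HOMO of partner B to the LUMO of partner A at B3LYP-D3(BJ)/def2-SVP, 8.1 eV, is larger than the gap from the HOMO of partner A to the LUMO of partner B at B3LYP-D3(BJ)/def2-SVP, 4.1 eV. At the saddle point, partner A has given up 0.39 e of charge at the transition state.

How high is the climb? The setting, unless another is named: electronic energy, ωB97M-V/def2-TZVP//B3LYP-D3(BJ)/def2-SVP, the gas phase, with a barrier measured from the complex of the two partners. In the calculation, keeping the structures of the saddle point and of the minima on both sides as B3LYP-D3(BJ)/def2-SVP gave them, the barrier in electronic energy above the complex of the two partners in the gas phase is 13.1 kcal/mol at B3LYP-D3(BJ)/def2-SVP, 11.0 kcal/mol at B3LYP/6-31G(d), 25.2 kcal/mol at M06-2X/6-31G(d), 25.6 kcal/mol at M06-2X/def2-TZVP and 22.1 kcal/mol at ωB97M-V/def2-TZVP. Does a continuum medium alter this barrier? As computed, going from the gas phase to the SMD (solvation model based on density) continuum model of acetonitrile at B3LYP-D3(BJ)/def2-SVP, in electronic energy, moves the barrier, counted from the complex of the two partners, by 0.2 kcal/mol: the two values count as about the same. Where does the step end? The calculation arrives at a reaction energy that comes to -78.3 kcal/mol in electronic energy between the minima at the two ends of the path at ωB97M-V/def2-TZVP//B3LYP-D3(BJ)/def2-SVP in the gas phase.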